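The question: in the step `C=[C:1](C)[CH:8](C)[OH:7].[H]/[N:9]=[CH:4]\N>>C[CH:8]=[O:7].C=[C:1](C)[CH:4](N)[NH2:9]`, which bonds change between the named atoms, and what does each reacting atom carry on either side of the arrow?

On the left stands `C=[C:1](C)[CH:8](C)[OH:7]`, a secondary allylic alcohol. Its C8 carries a methyl group, one hydrogen and the hydroxyl oxygen O7, whose hydrogen is H7. Next to C8 stands C1, an alkene carbon that carries a methyl group and, through its double bond, a methylene end. The partner is formamidine, `[H]/[N:9]=[CH:4]\N`: C4 carries one hydrogen and an amino group and is doubly bonded to N9, which carries one hydrogen of its own. All four species are neutral. A class means here the same pattern of bonds that form, break or change their order, between the same elements; its members are steps of two public data sets, computed anew.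

Four reacting atoms come from the alcohol, namely C1, C8, O7 and H7, and two from formamidine, namely C4 and N9. Two bonds form: C1-C4 forms between the alkene carbon of the alcohol and the amidine carbon, and H7-N9 forms at the imine nitrogen. Two bonds break: C8-C1 breaks, and O7-H7 breaks. Two further bonds change their order: C8-O7 rises to a double bond, and C4-N9 drops to a single bond. At the saddle point these six atoms form a ring, in the sequence C1, C8, O7, H7, N9, C4.

The products are acetaldehyde, `C[CH:8]=[O:7]`, with a new carbonyl group at C8, and `C=[C:1](C)[CH:4](N)[NH2:9]`. In the second product C4 now bears its hydrogen, its amino group, a second amino group built on N9, and C1, which carries its methyl group and methylene end.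

Gas phase, electronic energies, barriers from the separated molecules; the geometries come from B3LYP-D3(BJ)/def2-SVP.

At M06-2X/def2-TZVP this step's barrier is 55.4 kcal/mol, at ωB97M-V/def2-TZVP 55.4 kcal/mol: a move by 0.0 kcal/mol.

That move has a median of +0.6 kcal/mol in its class (130 steps computed alike) and runs from -0.6 kcal/mol to +1.4 kcal/mol in eight of ten: this step lies inside that span.

Add the class's median to a barrier at M06-2X/def2-TZVP: in eight of ten or more of these steps the sum lay within 1.2 kcal/mol of the barrier at ωB97M-V/def2-TZVP; on a next step of the class allow for as much.

This step's own sum, 56.0 kcal/mol, misses its barrier at ωB97M-V/def2-TZVP by 0.6 kcal/mol: within the allowance; with nothing added the two barriers lie 0.0 kcal/mol apart; this step is one of the 130 steps counted.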